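`CC[C:2]#[N+:3][CH2-:6].C[C:9](C)=[CH:8]C(F)(F)F>>CC[C:2]1=[N:3][CH2:6][C:9](C)(C)[C@H:8]1C(F)(F)F`

`CC[C:2]#[N+:3][CH2-:6].CC[CH:8]=[C:9](C)C>>CC[C:2]1=[N:3][CH2:6][C:9](C)(C)[C@H:8]1CC`

The pair shown is made of two reactions of a single class: each time, from left to right as drawn, a 1,3-dipolar cycloaddition of a nitrile ylide to an alkene.

A single group separates the two structures: on C8 the trifluoromethyl member carries a trifluoromethyl group, and the ethyl member an ethyl group. The left-hand side of both reactions holds two molecules. One is the same nitrile ylide, with N3 between C2 and the methylene end C6, a carbon-nitrogen triple bond at N3, a formal positive charge on N3 and a formal negative charge on C6. The other is an alkene with a double bond between C8 and C9; C9 bears two methyl groups, and C8 bears one hydrogen and the varied group. The right-hand side is one neutral molecule built around a five-membered ring. Its ring runs C2, N3, C6, C9, C8 and back to C2. Two bonds are new in both members, C2-C8 and C6-C9. The C8-C9 double bond drops to a single bond, the carbon-nitrogen triple bond stands as a double bond in the ring, and the two formal charges are gone. The varied group sits on C8 on each side, directly on an atom whose bonds change: an alkene carbon on the left-hand side, and on the right-hand side a ring carbon bonded to C2.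

The reaction energies compared are electronic ones, from the single level B3LYP-D3(BJ)/def2-SVP; a reaction energy is, for both members, the difference between the separate, relaxed molecules of the two sides, left-hand side subtracted from right-hand side; reaction energies are ranked with their signs, the more negative being the lower, and not ranked at 1.0 kcal/mol or less apart; the four numbers rest on the structures optimised in the gas phase.

In the gas phase the trifluoromethyl member shows a reaction energy of -71.8 kcal/mol, the ethyl member one of -68.8 kcal/mol; the difference comes to 3.0 kcal/mol, and the lower value belongs to the trifluoromethyl member.

The trifluoromethyl member's reaction energy in a conductor-like polarizable continuum model of toluene amounts to -71.1 kcal/mol, the ethyl member's to -68.7 kcal/mol: the trifluoromethyl member is lower in reaction energy by 2.4 kcal/mol.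

The difference, the ethyl member's reaction energy less the trifluoromethyl member's, is itself a reaction energy: that of a formal exchange, the ethyl member's reaction run forwards and the trifluoromethyl member's run backwards.

As the medium changes, the trifluoromethyl member's reaction energy shifts by +0.7 kcal/mol, the ethyl member's by +0.1 kcal/mol; the difference between the two changes by 0.6 kcal/mol, from +3.0 kcal/mol to +2.4 kcal/mol.

For 328 counted pairs from 315 reactions of the class, the median shift of a reaction energy is 0.3 kcal/mol in size, the median change of a difference 0.2 kcal/mol; eight in ten differences change by 0.3 kcal/mol or less; ranking is possible in the gas phase for 225 pairs: in the conductor-like model of toluene the ranking comes out the same in 220, opposite in none, too close to call in 5; the pairs counted for the class include this pair.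

Looking ahead to the next pair of this class, the difference in the gas phase is kept as the estimate in the conductor-like model of toluene, with 0.3 kcal/mol either way covering eight cases out of ten; the ranking is kept in 220 of 225 ranked pairs; single reaction energies are shifted more, but less than twice as much: 0.3 kcal/mol against 0.2 kcal/mol in the median; what is measured is the change of medium, not the error of the continuum model.

The rule, applied to this pair, misses by 0.6 kcal/mol, outside the 0.3 kcal/mol allowed; in the gas phase as in the conductor-like model of toluene, the lower reaction energy belongs to the trifluoromethyl member.

How often such an estimate holds was counted on some computed cases of the class; for further cases it may hold less often.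

On the same geometries the more reliable ωB97M-V/def2-TZVP gives gas-phase reaction energies of -77.4 kcal/mol for the trifluoromethyl member and -76.3 kcal/mol for the ethyl member. In toluene, by the same solvent shifts as above, they become -76.7 kcal/mol for the trifluoromethyl member and -76.2 kcal/mol for the ethyl member, so there the two reaction energies are too close to rank.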